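`C[C:9]1=[C:5](Br)[CH2:1][O:8][S@:2](=O)[CH2:4]1`

I begin with the ring. Six atoms close it: C9, C5, C1, O8, S2, C4. One sulfur, one oxygen, four carbons. The bonds I care about lie on this ring, so I draw it properly.

For the endo path I start from `C[C:9]1=[C:5](Br)[CH2:1][O:8][S@:2](=O)[CH2:4]1`. For the exo path I start from `C[C:9]1=[C:5](Br)[CH2:1][O:8][S@@:2](=O)[CH2:4]1`. I compare the two strings atom by atom. The connections are identical. The one difference is the stereo mark at S2. The two structures are mirror images, and either enantiomer can take either path.

Now I walk around the ring. C9 carries the methyl group and has a double bond to C5. C5 carries the bromine. C1 is a methylene group between C5 and O8. O8 is joined to S2. S2 holds its other oxygen, outside the ring, and is joined to the methylene group C4. C4 links back to C9.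

Next, the reaction as drawn: `C[C:9]1=[C:5](Br)[CH2:1][O:8][S@:2](=O)[CH2:4]1>>C[C:9]([C:5](Br)=[CH2:1])=[CH2:4].O=[S:2]=[O:8]`. I read it bond by bond. C4-S2 breaks. C1-O8 breaks. Those are the two bonds that break, and the ring is gone. Then I look at the bonds that stay. C9-C5 drops to a single bond. C4-C9 rises to a double bond. C5-C1 rises to a double bond. O8-S2 rises to a double bond.

The pieces at the end are the diene `[CH2:4]=[C:9](C)[C:5](=[CH2:1])Br` and sulfur dioxide `O=[S:2]=[O:8]`. The methyl group stays on C9. The bromine stays on C5. C1 and C4 become the two methylene ends of the diene. O8 and the other oxygen stay on S2.

The exo path has the same drawn changes and the same product side. The fork is therefore in the shape of the transition state: endo for one path, exo for the other. Each path has its own transition state, with a ring of six reacting atoms.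

I write down what is open. Where does each transition state stand on its path? How high is each barrier? Which path has the lower one? What differs between the two transition states? I take these one at a time.

Position comes up now, and I fix my terms for it. Bond orders are Wiberg bond orders in the IAO basis and charges are IAO charges, at B3LYP-D3(BJ)/def2-SVP. I place the two saddle points on their paths: the transition state is central in both paths. On the exo path, do the two breaking bonds keep pace? At the exo transition state, C1-O8 and C4-S2 are about equally far along.

Now I need energies. Unless the sentence names something else, read every energy as electronic energy at ωB97M-V/def2-TZVP on geometries from B3LYP-D3(BJ)/def2-SVP in the gas phase and every barrier as measured from the reactant at its lowest located minimum. Which path has the lower barrier, and by how much? Going from the endo path to the exo path raises the barrier in electronic energy above the reactant at its lowest located minimum at ωB97M-V/def2-TZVP//B3LYP-D3(BJ)/def2-SVP in the gas phase by 2.5 kcal/mol, from 25.5 kcal/mol to 28.0 kcal/mol. With that gap written down, I commit to the result: the endo path is favoured over the exo path, of the paths computed.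

What differs between the two transition states? I clear away the shared ground at once: the two paths are about the same in the mean share of their change in bond order that the two breaking bonds have made, the charge on C4, the charge on C1 and the synchronicity, all at the transition state. I turn to the two ring atoms that end up in sulfur dioxide. On oxygen, the charge on O8 at the exo transition state, -0.66 e, is more positive than that at the endo transition state, -0.69 e. On sulfur I note 1.27 e on S2 at the endo transition state and 1.25 e on S2 at the exo transition state.

What about the far end of each path? Both paths arrive at the diene and sulfur dioxide. The reaction energy in electronic energy between the separate, relaxed molecules of the two sides at ωB97M-V/def2-TZVP//B3LYP-D3(BJ)/def2-SVP in the gas phase on the endo path, 11.3 kcal/mol, and that on the exo path, 11.4 kcal/mol, are about the same. The small difference between them can only come from the conformers computed.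

One more view of the same two saddle points remains: the energies straight from the geometry optimisation, to set beside the gap I wrote down. In the calculation, the barrier in electronic energy above the reactant at its lowest located minimum at B3LYP-D3(BJ)/def2-SVP in the gas phase on the endo path, 21.7 kcal/mol, is lower than that on the exo path, 22.9 kcal/mol.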